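Look at the drawing with me: `CC(=O)N(C)c1ccc[c:3]([N+:8]#[C-:5])c1>>CC(=O)N(C)c1ccc[c:3]([C:5]#[N:8])c1`. What sits on the reacting atoms? C3 is a carbon of a benzene ring, and it carries the terminal group of the molecule: N8 is bonded to C3, C5 stands at the far end, and the drawing puts a formal plus on N8 and a formal minus on C5. One ring carbon separates C3 from the ring carbon that bears the amide nitrogen, and that nitrogen holds a methyl group and an acetyl group. The amide part looks the same on both sides of the arrow.

As drawn, from left to right, this step is a rearrangement of an isocyanide to a nitrile.

So what has to change? Two bonds: C3-N8 breaks and C3-C5 forms. C5 takes the place of N8 on the ring, and a triple bond links C5 and N8 in both drawings. That leaves you with some open questions. How long are the two bonds at the saddle point? How far has each one come there? Does charge gather on either end of the group? And what does all this cost?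

Take the lengths. You begin with C3-N8 measuring 1.38 Å at the reactant end of the path. The saddle point shows C3-C5 at 1.64 Å and C3-N8 at 1.80 Å at the transition state. The path ends with C3-C5 measuring 1.44 Å at the product end of the path.

By bond order is meant the Wiberg bond order in the IAO basis, by charge the IAO charge, at B3LYP-D3(BJ)/def2-SVP. At the saddle point you read a C3-C5 bond order of 0.69 at the transition state and a C3-N8 bond order of 0.44. How far along is that? C3-C5 stands at 63% of its change in bond order, and C3-N8 stands at 60% of its change in bond order. On average the two forming and breaking bonds stand at 61% of their change in bond order. Where does that place the saddle point between the two ends? This is a late transition state. Is there any halt on the way? Along the path the bonds change in one stage.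

What about the charge? For N8, set -0.10 e on N8 at the reactant end of the path beside -0.17 e on N8 at the transition state. For C5, set -0.08 e on C5 at the reactant end of the path beside -0.07 e on C5 at the transition state.

Now to the energies. The level is ωB97M-V/def2-TZVP//B3LYP-D3(BJ)/def2-SVP in the gas phase and the energies are given in free energy (low modes after Grimme, 1 atm), unless something else is named; a barrier is counted from the minimum at the reactant end of the path. How high is the climb? The calculation gives a 35.6 kcal/mol barrier in free energy (low modes after Grimme, 1 atm) above the minimum at the reactant end of the path at ωB97M-V/def2-TZVP//B3LYP-D3(BJ)/def2-SVP in the gas phase. And where does the step end? The computed profile closes with a reaction energy in free energy (low modes after Grimme, 1 atm) between the minima at the two ends of the path at ωB97M-V/def2-TZVP//B3LYP-D3(BJ)/def2-SVP in the gas phase that comes to -19.5 kcal/mol.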